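`C[N:2](C)[C@:7]1(CC2CCC2)[N:9]=[N:6]1`

Which bonds between C7, N9 and N6 have to break in `C[N:2](C)[C@:7]1(CC2CCC2)[N:9]=[N:6]1>>C[N:2](C)[C:7]CC1CCC1.[N:9]#[N:6]`, and what do I allow for in its barrier?

As drawn, from left to right, this step is a loss of dinitrogen from a diazirine to a carbene. Let us take it slowly, atom by atom. Two bonds have to break, C7-N9 and C7-N6, and no bond forms between atoms that stand apart in the reactant. Both of those bonds start at the same carbon, C7, so the place to look is the ring around it. In `C[N:2](C)[C:7]1(CC2CCC2)[N:9]=[N:6]1` the atoms C7, N9 and N6 make up a three-membered ring. N9 and N6 are joined to each other by a double bond, and each of them is joined to C7 by a single bond. Neither nitrogen carries anything else: no hydrogen, no carbon group. C7 is the one ring atom with substituents, and it has two of them. One is the dimethylamino group, attached through N2, which bears two methyl groups. The other is a methylene group, and that methylene leads on to a cyclobutane, a four-membered ring of carbons. That ring is drawn unchanged on both sides of the arrow. So C7 starts with four bonds: two to the ring nitrogens, one to N2 and one to the methylene carbon. Now the right-hand side. The two nitrogens leave as `[N:9]#[N:6]`, in which N9-N6 is drawn as a triple bond. What remains is `C[N:2](C)[C:7]CC1CCC1`, where the three-membered ring is gone and C7 bears two neighbours, N2 and the methylene carbon.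

Gas phase, electronic energies, barriers from the reactant at its lowest located minimum; the geometries come from B3LYP-D3(BJ)/def2-SVP. At B3LYP/def2-SVP this step's barrier is 16.5 kcal/mol, at B3LYP-D3(BJ)/def2-SVP 17.2 kcal/mol: a move by +0.7 kcal/mol. Eight of ten of the 56 steps of its class computed alike show a move between -0.9 kcal/mol and +0.7 kcal/mol, with a median of -0.2 kcal/mol: this step lies at the upper edge of that span. Between B3LYP/def2-SVP and B3LYP-D3(BJ)/def2-SVP the class's median move is small, -0.2 kcal/mol: on a next step of this class computed alike it is the allowance that counts: 0.9 kcal/mol around the barrier at B3LYP/def2-SVP with the median added, as in eight of ten or more of these steps. On this step itself 16.5 kcal/mol with the median added gives 16.3 kcal/mol, 0.9 kcal/mol from the 17.2 kcal/mol at B3LYP-D3(BJ)/def2-SVP: within that allowance; with nothing added the two barriers lie 0.7 kcal/mol apart; this step is itself among the 56 steps counted.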